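The bonds to find in `COC(=O)C[n:2]1[n:4][n:9][c:3](C)[n:6]1>>COC(=O)C[N-:2][N+:6]#[C:3]C.[N:4]#[N:9]` are C3-N9 and N2-N4: these two have to break, and no new bond has to be made. As drawn, from left to right, this step is a loss of dinitrogen from a 2-substituted tetrazole to a nitrile imine. The starting molecule is a tetrazole, a five-membered ring of four nitrogens and one carbon, running N2, N4, N9, C3, N6 and back to N2. On N2 sits a methylene group, and that methylene carries a methyl ester. On C3 sits a methyl group. The two breaks cut the ring into a fragment of two atoms, N4 and N9, and a fragment of three, N2, N6 and C3. N4 and N9 come out as dinitrogen, `N#N`, joined by a triple bond. The other product, `COC(=O)C[N-:2][N+:6]#[C:3]C`, is an open chain. Its C3 bears the methyl group and is joined to N6 by a triple bond. N6 carries a formal positive charge and is bonded to N2, which carries a formal negative charge and is bonded to the methylene carbon. Every structure stays as optimised in the gas phase; a solvent model changes the energy alone; every barrier is taken from the reactant at its lowest located minimum; every barrier here is an electronic energy at B3LYP-D3(BJ)/def2-SVP. This step's barrier is 43.8 kcal/mol in a conductor-like polarizable continuum model of acetonitrile and 45.2 kcal/mol in the SMD (solvation model based on density) continuum model of acetonitrile: a change of +1.4 kcal/mol. Across the 274 steps counted in this class, the same change of model shifts the barrier by +1.1 kcal/mol in the median, and by +0.7 kcal/mol to +1.3 kcal/mol in eight of ten; this step, itself counted, lies above that span. As for a further step of this class, the barrier in the conductor-like model of acetonitrile plus 1.1 kcal/mol serves as the estimate of the one in the SMD model of acetonitrile; that estimate has a margin of 0.4 kcal/mol, the farthest that the span runs from its median; the margin is as wide as the shift scatters in the class and says nothing of a model's accuracy. Taking this step as the case, 43.8 kcal/mol plus 1.1 kcal/mol is 44.9 kcal/mol; the barrier computed in the SMD model of acetonitrile is 45.2 kcal/mol; the two lie 0.3 kcal/mol apart, inside the margin; had nothing been added, 1.4 kcal/mol would lie between the two; a step past the span's end nearer the median may still be inside the margin, which goes by the longer side.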